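Which bonds have to be made and broken between the labelled atoms of `CO[c:2]1o[cH:9][cH:3][cH:5]1.O=C(C(F)(F)F)[CH:8]=[CH2:4]>>CO[C@@:2]12O[C@@H:9]([CH:3]=[CH:5]1)[C@@H:8](C(=O)C(F)(F)F)[CH2:4]2`, and what barrier does this step have?

The step drawn here, read from left to right, is a Diels-Alder reaction.

The bonds to be made are C2-C4 and C9-C8; no bond breaks outright, and every other change is a change of bond order. The diene is the furan ring of the left-hand molecule, with the four carbons running C2, C5, C3, C9 and the ring oxygen linking the two ends, C2 and C9. C2 carries a methoxy group and no hydrogen, while C9 carries one hydrogen. The partner is an open-chain ketone with a carbon-carbon double bond between C8 and C4. C4 is the methylene end, and C8 carries one hydrogen and the trifluoroacetyl group, a carbonyl joined to a trifluoromethyl group.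

The methoxy-bearing end of the diene, C2, is joined to the methylene end, C4. The hydrogen-bearing end, C9, is joined to C8, the carbon with the trifluoroacetyl group. C2-C5 drops to a single bond, C3-C9 drops to a single bond, and C5-C3 rises to a double bond. C4-C8 drops to a single bond. At the saddle point the reacting atoms form a ring of six atoms, and the shape is endo, with the ketone's carbonyl group s-cis to the C4-C8 double bond.

The product is bicyclic: a new six-membered carbon ring, C2, C5, C3, C9, C8, C4, is bridged across C2 and C9 by the oxygen of the furan. C2 now bears the methoxy group, that oxygen, C5 and C4, and the ring keeps one double bond, C5-C3.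

Electronic energies in the gas phase, barriers from the separated molecules; both levels on geometries from B3LYP-D3(BJ)/def2-SVP.

This step's barrier reads 17.3 kcal/mol at B3LYP/def2-SVP and 7.8 kcal/mol at B3LYP-D3(BJ)/def2-SVP, a move by -9.5 kcal/mol.

Over 3,831 steps of the class, computed alike, that change has a median of -10.5 kcal/mol; its middle eight tenths run from -12.3 kcal/mol to -9.0 kcal/mol: this step lies inside that span.

Add the class's median to a barrier at B3LYP/def2-SVP: in eight of ten or more of these steps the sum lay within 1.8 kcal/mol of the barrier at B3LYP-D3(BJ)/def2-SVP; on a next step of the class allow for as much.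

For this step too the sum came within the allowance: 6.8 kcal/mol, 1.0 kcal/mol from its barrier at B3LYP-D3(BJ)/def2-SVP.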